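`C[C:6]([O:5][C@@H:1](c1ccco1)[CH:4]=[CH2:2])=[CH2:7]>>C[C:6](=[O:5])[CH2:7][CH2:2]/[CH:4]=[CH:1]\c1ccco1`

`CCC(=O)[C@@H:1]([CH:4]=[CH2:2])[O:5][C:6](C)=[CH2:7]>>CCC(=O)/[CH:1]=[CH:4]\[CH2:2][CH2:7][C:6](C)=[O:5]`

One class holds both reactions shown: taken from left to right as drawn, either one is a Claisen-type [3,3]-sigmatropic rearrangement of an allyl vinyl or allyl aryl ether, sulfide or amine.

The 2-furyl member and the propanoyl member share the same frame. Each left-hand side is an ether: O5 links C1 to C6, C6 carries a methyl group and a double bond to the methylene end C7, and C1 also bears C4, which is double-bonded to the terminal C2. Each right-hand side is an open-chain methyl ketone: C6 is the carbonyl carbon, O5 its oxygen, and the chain runs from C6 through C7, C2 and C4 to C1.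

Note for both members at once: C7-C2 forms and O5-C1 breaks. C6-O5 rises to a double bond, and so does C1-C4. C7-C6 drops to a single bond, and so does C4-C2.

Only one group is changed. In the 2-furyl member, C1 bears a furan ring, joined through the ring carbon next to the ring oxygen; in the propanoyl member, C1 bears a propanoyl group, joined through its carbonyl carbon. On the left-hand side, this group sits directly on C1, an atom whose bonds change, with O5 and C4 as its neighbours there. On the right-hand side, it is still on C1, which is now double-bonded to C4.

A reaction energy is, for both members, the difference between the reactant and the product, each at its lowest located minimum, left-hand side subtracted from right-hand side; the same structures, those optimised at B3LYP-D3(BJ)/def2-SVP, are used at both levels; lower means more negative or less positive, and a lower member is named only where the two differ by more than 1.0 kcal/mol; only the level changes; the reaction energies stay electronic and in the gas phase.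

Taken at M06-2X/def2-TZVP, the reaction energy is -23.2 kcal/mol in the 2-furyl member's case and -20.4 kcal/mol in the propanoyl member's; the 2-furyl member's reaction energy is the lower of the two, by 2.8 kcal/mol.

For the reaction energy at ωB97M-V/def2-TZVP the calculation returns -24.1 kcal/mol for the 2-furyl member and -22.3 kcal/mol for the propanoyl member; the difference comes to 1.8 kcal/mol, and the lower value belongs to the 2-furyl member.

The propanoyl member's reaction energy less the 2-furyl member's equals the energy of an exchange on paper, in which the propanoyl member's reaction runs forwards and the 2-furyl member's backwards.

The step from M06-2X/def2-TZVP to ωB97M-V/def2-TZVP changes the reaction energy of the 2-furyl member by -0.9 kcal/mol and that of the propanoyl member by -1.9 kcal/mol; the difference between the two changes by 1.0 kcal/mol, from +2.8 kcal/mol to +1.8 kcal/mol.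

From 1,490 reactions of this class 1,459 pairs were formed and counted: 0.3 kcal/mol is the median size of a difference's change, 2.6 kcal/mol that of a reaction energy's shift; in eight pairs out of ten the change is 0.5 kcal/mol or less; a lower member can be named at M06-2X/def2-TZVP in 1,037 pairs: at ωB97M-V/def2-TZVP the same member is lower in 982, the other in none, and the call is too close in 55; this pair was itself counted.

For one more pair from the class, the difference at M06-2X/def2-TZVP is kept as the estimate at ωB97M-V/def2-TZVP, with 0.5 kcal/mol either way covering eight cases out of ten; the lower member stays the lower in 982 of 1,037 pairs that can be ranked; one reaction energy alone shifts by 2.6 kcal/mol in the median, at least double the 0.3 kcal/mol of a difference; the accuracy of either level is not what these counts test.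

This pair's own difference changes by 1.0 kcal/mol between the two settings, outside the rule's 0.5 kcal/mol; the 2-furyl member stays the lower member, at M06-2X/def2-TZVP and at ωB97M-V/def2-TZVP.

How often such an estimate holds was counted on some computed cases of the class; for further cases it may hold less often.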